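Which bonds change in the step `C=[C:7]([C:2](N)=[CH2:5])[N:9](C)N>>C=[C:7]1[C-:2](N)[CH2:5][N@+:9]1(C)N`, and how far is its barrier corrected, with what margin for a further step of the same class?

The reactant `[CH2:5]=[C:2](N)[C:7](=C)[N:9](C)N` is an open-chain diene whose two carbon-carbon double bonds are joined through C7 and C2: C2 bears an amino group and the methylene end C5, C7 bears a second methylene end and N9, and N9 carries a methyl group and an amino group. The class of this step gathers steps that start from one molecule, drawn from a public data set and recomputed at one level, in each of which, as here, a carbon-nitrogen bond forms and a carbon-carbon double bond becomes a single bond. Membership goes by the changing bonds and by which of them share an atom, not by what else the molecule bears; the largest member has 10 non-hydrogen atoms.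

The reacting atoms form the chain N9, C7, C2, C5, with N9 and C5 at its two ends. As drawn, N9 is neutral, with three single bonds, two to carbon and one to nitrogen, while C5 carries two hydrogens and its double bond to C2. The N9-C5 bond forms between the two ends of the chain, and C2-C5 drops to a single bond. Reactant and product are isomers. The product `C=[C:7]1[C-:2](N)[CH2:5][N@+:9]1(C)N` holds a new four-membered ring of N9, C7, C2 and C5. N9 now carries a formal positive charge and is joined to C5, C7, its methyl group and its amino group, and C2 carries a formal negative charge and is joined to C7, C5 and its amino group.

The two barriers told here count from the minimum at the reactant end of the path; in this class one molecule passes through the saddle point; all at B3LYP-D3(BJ)/def2-SVP, geometries and harmonic frequencies too, as an ideal gas at 298.15 K and 1 atm. A Gibbs free energy of activation adds to the electronic barrier the changes in zero-point energy, thermal enthalpy and, times minus the temperature, entropy. In free energy the barrier of this step reads 66.0 kcal/mol, in electronic energy 67.2 kcal/mol: they differ by the correction, -1.2 kcal/mol. In the 77 steps counted for this class the median correction is -1.3 kcal/mol, four in five from -2.6 kcal/mol to 0.0 kcal/mol; this step's correction lies inside that range. An estimate for a further step of the class: its electronic barrier with 1.3 kcal/mol taken off, give or take 1.3 kcal/mol; at least four counted steps in five bear that out. The rule's answer for this step is 65.9 kcal/mol, the calculated barrier 66.0 kcal/mol; they part by 0.1 kcal/mol: inside the margin.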